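The step as drawn is `C[C:1]1(C)[C:6](=O)[O:9][C@H:7]1c1cccc(C(F)(F)F)c1>>C[C:1](C)=[CH:7]c1cccc(C(F)(F)F)c1.O=[C:6]=[O:9]`. Two methyl groups sit on C1, next to the carbonyl carbon C6, and C7 carries one hydrogen and a phenyl ring with a trifluoromethyl group in the meta position.

The step drawn here, read from left to right, is a loss of carbon dioxide from a beta-lactone ([2+2] cycloreversion to an alkene).

What makes up the ring of `C[C:1]1(C)[C:6](=O)[O:9][C@H:7]1c1cccc(C(F)(F)F)c1`? Four atoms form it: C1, C6, O9 and C7, joined by the bonds C1-C6, O9-C6, C7-O9 and C1-C7. C6 carries a carbonyl oxygen outside the ring, and O9 links this carbonyl carbon to C7, so the ring holds a cyclic ester group. C1 is a quaternary carbon, bonded to its two methyl carbons, to C6 and to C7. C7 is the one stereocentre of the molecule.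

Which bonds are lost? C1-C6 breaks and C7-O9 breaks. These two bonds lie on opposite edges of the ring, so the four ring atoms separate into two pairs: C1 stays with C7, and C6 stays with O9. The phenyl ring, its trifluoromethyl group and the two methyl groups take part in none of the bond changes.

What is new in the products? In the alkene `C[C:1](C)=[CH:7]c1cccc(C(F)(F)F)c1`, C1-C7 rises to a double bond; C1 now bears the two methyl groups, and C7 bears the hydrogen and the aryl ring, with its stereocentre gone. The second product is `O=[C:6]=[O:9]`: O9-C6 rises to a double bond, and C6 now bears two double bonds to oxygen.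

Geometries from B3LYP-D3(BJ)/def2-SVP; on them electronic energies in the gas phase, barriers from the reactant at its lowest located minimum. At B3LYP/def2-SVP this step's barrier is 39.0 kcal/mol, at B3LYP-D3(BJ)/def2-SVP 38.4 kcal/mol: a move by -0.6 kcal/mol. Among the 166 steps of its class computed alike the median move is -0.8 kcal/mol; between -1.3 kcal/mol and -0.5 kcal/mol lie eight of ten: this step lies inside that span. A next step of this class computed alike: its barrier at B3LYP/def2-SVP plus the class's median, give or take 0.5 kcal/mol, is what to expect at B3LYP-D3(BJ)/def2-SVP: it held in eight of ten or more of these steps. Tried on this step: 38.2 kcal/mol expected, 38.4 kcal/mol found at B3LYP-D3(BJ)/def2-SVP: off by 0.2 kcal/mol, inside the allowance.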